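`O=CC1C[CH:5]1[C:7](=O)[CH3:8]`

Student: What barrier does this step have at two levels of theory, and what do I allow for on a next step of its class?

Tutor: Start with the drawing, where an acetyl group sits on ring carbon C5 of a cyclopropane, next to the ring carbon that bears a formyl group: `O=CC1C[CH:5]1[C:7](=O)[CH3:8]>>O=CC1C[CH2:5]1.O=[C:7]=[CH2:8]`. In this step, as in every member of its class, a carbon-hydrogen bond forms, a carbon-carbon bond breaks, a carbon-hydrogen bond breaks and a carbon-carbon single bond becomes a double bond; the members are steps that start from one molecule, all from two public data sets and recomputed here. Of a structure only the changing bonds, and which of them have an atom in common, decide on membership; 10 non-hydrogen atoms is the largest member's size.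

The reactant, `[CH3:8][C:7](=O)[CH:5]1CC1C=O`, is one molecule with two carbonyl groups on its three-membered ring. C5 bears one hydrogen of its own, and its ring bonds go to the methylene carbon and to the carbon with the formyl group. C7 is the ketone carbon of the acetyl group, joined to C5 on one side and to the methyl carbon C8 on the other. H8 is one of the three hydrogens on C8. In the step the C8-H8 bond breaks, the C5-H8 bond forms and the C5-C7 bond breaks. At the saddle point the reacting atoms C5, C7, C8 and H8 form a ring of four atoms. One product, `O=CC1C[CH2:5]1`, is the aldehyde in which C5 now bears the former H8 in place of the acetyl group. The other, `[CH2:8]=[C:7]=O`, is ketene, with a new double bond between C7 and C8, and C8 is a methylene end.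

Geometries from B3LYP-D3(BJ)/def2-SVP; on them electronic energies in the gas phase, barriers from the minimum at the reactant end of the path. +1.3 kcal/mol: by so much this step's barrier moves from M06-2X/def2-TZVP, 88.8 kcal/mol, to ωB97M-V/def2-TZVP, 90.1 kcal/mol. Its class, 309 steps computed alike, has a median of +0.2 kcal/mol for that change, with eight of ten from -1.6 kcal/mol to +1.3 kcal/mol: this step lies at the upper edge of that span. A small median move, +0.2 kcal/mol: the allowance is what to mind; for a next step of this class computed alike, add the class's median to its barrier at M06-2X/def2-TZVP and allow 1.8 kcal/mol either way for the barrier at ωB97M-V/def2-TZVP: the sum lay that near in eight of ten or more of the steps counted. With nothing added this step's barriers at M06-2X/def2-TZVP and at ωB97M-V/def2-TZVP lie 1.3 kcal/mol apart; with the median added the sum reads 89.0 kcal/mol and misses by 1.1 kcal/mol: within the allowance. The 309 steps counted include this step.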